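Question: which bonds does the step `C/[N+:6]([CH2-:8])=[CH:2]/C#N.CO/[CH:4]=[CH:5]/C>>CO[C@@H:4]1[CH2:8][N:6](C)[C@H:2](C#N)[C@H:5]1C` make and break, and what stands at its reacting atoms?

The step drawn here, read from left to right, is a 1,3-dipolar cycloaddition of an azomethine ylide to an alkene.

Two bonds have to be made, C2-C5 and C8-C4, and no bond is drawn as broken. C5-C4 drops to a single bond, and the carbon-nitrogen double bond of the ylide becomes a single bond in the product. The ylide is a chain of three atoms, C2, N6 and C8. N6 carries a methyl group and a formal positive charge and is double-bonded to C2. C2 carries one hydrogen and the cyano group, and C8 is a methylene end with a formal negative charge. In the alkene, C4 carries the methoxy group and one hydrogen, and C5 carries a methyl group and one hydrogen. The product has no formal charges, and a five-membered ring closes, made of C2, C5, C4, C8 and N6. C2, C4 and C5 are stereocentres as drawn. The transition state is endo. Endo and exo go by the alkene's methyl group here, and not by its ether group.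

Every structure stays as optimised in the gas phase; a solvent model changes the energy alone; one level serves throughout, B3LYP-D3(BJ)/def2-SVP, and the energies are electronic; each barrier stands above the separated molecules. For this step a barrier of 4.7 kcal/mol in the gas phase stands beside one of 8.4 kcal/mol in a conductor-like polarizable continuum model of acetonitrile; the shift with the change of medium is +3.7 kcal/mol. Taking the 112 counted steps of the class together, eight of ten shifts lie from +1.7 kcal/mol to +3.5 kcal/mol, around a median of +2.4 kcal/mol; this step is one of the counted; it lies above that span. Should a further step of the class come up, add 2.4 kcal/mol to the value in the gas phase, and the result estimates that step's barrier in the conductor-like model of acetonitrile; that estimate has a margin of 1.1 kcal/mol, the farthest that the span runs from its median; the margin is as wide as the shift scatters in the class and says nothing of a model's accuracy. Worked through for this step, 4.7 kcal/mol plus 2.4 kcal/mol equals 7.1 kcal/mol, and the calculation in the conductor-like model of acetonitrile has 8.4 kcal/mol; the two lie 1.3 kcal/mol apart, outside the margin; the barrier in the gas phase, left as it is, lies 3.7 kcal/mol from the value computed in the conductor-like model of acetonitrile.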